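At the reactant end sit two separate molecules, `CCCC#[N+][S-]` and `C=Cc1ccoc1`. The change as drawn is `CCC[C:2]#[N+:6][S-:5].c1cc([CH:8]=[CH2:7])co1>>CCC[C:2]1=[N:6][S:5][C@@H:8](c2ccoc2)[CH2:7]1`. As drawn, from left to right, this step is a 1,3-dipolar cycloaddition of a nitrile sulfide to an alkene.

Take the nitrile sulfide. It has a chain of three atoms at its reacting end: C2 carries the propyl group and is triple-bonded to N6, and N6 is joined to S5. As drawn, N6 holds a formal plus charge and S5 a formal minus charge. The alkene is a furan, a five-membered ring with one oxygen, carrying a vinyl group. C8 is the vinyl carbon on the ring and C7 is the methylene end.

Now read the product side. C2, N6, S5, C8 and C7 make up a new five-membered ring, with the propyl group on C2 and the furan ring on C8. The new ring takes three atoms from the nitrile sulfide and two from the alkene. Each end of the three-atom chain picks up one end of the vinyl group: C2 goes to C7 and S5 goes to C8. Two bonds form, C2-C7 and S5-C8. C7-C8 drops to a single bond, and C2-N6 drops to a double bond.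

Two things are open for anyone planning this reaction: how high the climb is, and where on the path it peaks. To put numbers on that, the level is B3LYP-D3(BJ)/def2-SVP in the gas phase and the energies are given in electronic energy, unless something else is named; a barrier is counted from the complex of the two partners. For the bonds, charges are IAO charges and bond orders are Wiberg bond orders in the IAO basis.

The atom pairs to watch are C2 with C7 and S5 with C8. 3% into the stretch of the path in which the bonds change, the electronic energy at B3LYP-D3(BJ)/def2-SVP in the gas phase stands at 10.5 kcal/mol above the complex of the two partners; C2-C7 is 2.62 Å long (bond order 0.06), S5-C8 is 3.15 Å long (0.05).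

Where does the transition state lie? The transition state lies at 29% of the stretch of the path in which the bonds change. Judged by how far the bond changes have come, the transition state is early. How high is it? The calculation gives a barrier of 14.6 kcal/mol in electronic energy above the complex of the two partners at B3LYP-D3(BJ)/def2-SVP in the gas phase. Beside it stands a barrier of 18.7 kcal/mol in electronic energy above the complex of the two partners at ωB97M-V/def2-TZVP//B3LYP-D3(BJ)/def2-SVP in the gas phase.

At that summit, look again at C2-C7 and S5-C8. 29% into the stretch of the path in which the bonds change, the electronic energy at B3LYP-D3(BJ)/def2-SVP in the gas phase stands at 14.6 kcal/mol above the complex of the two partners; C2-C7 is 2.18 Å long (bond order 0.30), S5-C8 is 2.93 Å long (0.20). The point at 29% of that stretch is not the path's end: its energy stands 45.1 kcal/mol above the minimum at the product end of the path. The step as a whole has a reaction energy in electronic energy between the minima at the two ends of the path at B3LYP-D3(BJ)/def2-SVP in the gas phase that comes to -30.5 kcal/mol.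

How many stages does the path have? The path runs in one stage. Do C2-C7 and S5-C8 change together or one after the other? C2-C7 is half changed at 39% of the stretch of the path in which the bonds change, and S5-C8 is half changed at 52% of that stretch. With the geometries unchanged, a better level, ωB97M-V/def2-TZVP, gives this step a reaction energy of -39.1 kcal/mol.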